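Nothing here is taken on trust, so begin with what is drawn: `COC[S-:5].COc1cccc([S:7][S:3]C)c1>>COC[S:5][S:3]C.COc1cccc([S-:7])c1`. S5 bears a formal negative charge and is bonded to a methylene carbon that also carries a methoxy group. S3 bears a methyl group and is bonded to S7, and S7 sits on a benzene ring with a methoxy group meta to it. S5-S3 forms and S3-S7 breaks.

The step drawn here, read from left to right, is a thiol-disulfide exchange, in which a thiolate attacks one sulfur of a disulfide and the other sulfur leaves as a thiolate. This calculation treats one thiolate anion and one disulfide in a continuum model of the solvent, with no explicit solvent molecule and with no thiol or added base.

Partner A is `COC[S-:5]`, which bears S5, and partner B is `COc1cccc([S:7][S:3]C)c1`, which bears S3 and S7. The drawing places the formal charge on S5, yet which way do electrons go as the partners meet? The frontier orbitals are one test: the gap from the HOMO of partner A to the LUMO of partner B at B3LYP-D3(BJ)/ma-def2-SVP (with p functions on hydrogen), 3.9 eV, is smaller than the gap from the HOMO of partner B to the LUMO of partner A at B3LYP-D3(BJ)/ma-def2-SVP (with p functions on hydrogen), 6.7 eV. That is a statement about separate partners, so the charges along the path need checking too. Before they can be compared, the terms need fixing: by bond order is meant the Wiberg bond order in the IAO basis, by charge the IAO charge, at B3LYP-D3(BJ)/ma-def2-SVP (with p functions on hydrogen). At the attacking sulfur, the calculation has S5 with a charge of -0.86 e at the reactant end of the path and S5 with a charge of -0.52 e at the transition state. The same comparison at the departing sulfur pairs S7 with a charge of 0.05 e at the reactant end of the path with S7 with a charge of -0.23 e at the transition state. For the whole molecule, partner A has given up 0.41 e of charge at the transition state.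

What does the arrangement of the three sulfur atoms look like at the top of the path? A length needs a reference, and the two ends of the path supply one: S3-S7 at 2.08 Å at the reactant end of the path and S5-S3 at 2.09 Å at the product end of the path. The optimised saddle point has an angle S5-S3-S7 of 176° at the transition state, with S5-S3 at 2.64 Å and S3-S7 at 2.38 Å at the transition state. Is this structure a true saddle point, and which motion carries it across? The calculation finds a single imaginary frequency of 143i cm-1, and in that motion S5-S3 makes up 61% of the stretching of the two forming and breaking bonds in the imaginary mode.

Lengths are one measure of progress, and bond orders are a second. How far has each bond come by that measure? Here S5-S3 stands at 38% of its change in bond order at the transition state, and S3-S7 stands at 40% of its change in bond order. Where between reactant and product does this put the structure? The saddle point is early.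

The remaining questions concern energy, and its convention comes next. Energies are given in electronic energy at ωB97M-V/def2-TZVP//B3LYP-D3(BJ)/ma-def2-SVP (with p functions on hydrogen) in a conductor-like polarizable continuum model of water and a barrier is counted from the complex of the two partners, unless something else is named; the geometries were optimised in that medium too. What does it cost to bend each partner into its shape at the saddle point? For that cost, the electronic distortion energy of partner B at B3LYP-D3(BJ)/ma-def2-SVP (with p functions on hydrogen) in a conductor-like polarizable continuum model of water, 10.8 kcal/mol, is larger than that of partner A, 0.1 kcal/mol. What do the distorted partners give back once they interact? The answer is an electronic interaction energy of -13.2 kcal/mol between the two distorted partners at the transition state at B3LYP-D3(BJ)/ma-def2-SVP (with p functions on hydrogen) in a conductor-like polarizable continuum model of water.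

How high is the step, then? The calculation puts it at a 9.7 kcal/mol barrier above the complex of the two partners, in electronic energy at ωB97M-V/def2-TZVP//B3LYP-D3(BJ)/ma-def2-SVP (with p functions on hydrogen) in a conductor-like polarizable continuum model of water. And where does the step end? Its end stands at a reaction energy that comes to -6.9 kcal/mol between the minima at the two ends of the path, in electronic energy at ωB97M-V/def2-TZVP//B3LYP-D3(BJ)/ma-def2-SVP (with p functions on hydrogen) in a conductor-like polarizable continuum model of water.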